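`CC(=O)Oc1cc[c:5]2c(c1)[c:4]([C:3](=[O:7])[O-:9])[n:6][o:2]2`

Let us start with what has to go. We have two bonds to break, C3-C4 and N6-O2, in this reaction: `CC(=O)Oc1cc[c:5]2c(c1)[c:4]([C:3](=[O:7])[O-:9])[n:6][o:2]2>>CC(=O)Oc1cc[c:5]([O-:2])c([C:4]#[N:6])c1.[C:3](=[O:7])=[O:9]`.

The step drawn here, read from left to right, is a Kemp decarboxylation, in which a 1,2-benzisoxazole-3-carboxylate loses carbon dioxide as the N-O bond breaks, drawn as one step.

Take the left side, `CC(=O)Oc1cc[c:5]2[o:2][n:6][c:4]([C:3](=[O:7])[O-:9])c2c1`, atom by atom. A five-membered ring is fused to a benzene ring, and the ester group stands on the benzene ring, drawn alike on both sides. C4 carries the carboxylate carbon C3, which holds O7 and O9, with the formal negative charge drawn on O9. C4 is also bonded to N6, N6 to O2, and O2 to C5, a carbon of the benzene ring.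

Now the right side. Breaking N6-O2 leaves O2 on C5 alone, and there the negative charge is drawn in `CC(=O)Oc1cc[c:5]([O-:2])c([C:4]#[N:6])c1`. C4 and N6 stay bonded and form the cyano group, where C4-N6 is drawn as a triple bond. C3 leaves with O7 and O9 as `[O:7]=[C:3]=[O:9]`, where O9-C3 rises to a double bond.

So much for the drawing; the open questions go to the calculation. For what comes next we fix our terms. Unless something else is named, an energy here is an electronic energy at B3LYP-D3(BJ)/ma-def2-SVP (with p functions on hydrogen) in a conductor-like polarizable continuum model of acetonitrile and a barrier is counted from the minimum at the reactant end of the path; the geometries were optimised in that medium too. The bond orders are of Wiberg's kind, in the IAO basis and the charges are IAO charges.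

We keep our eyes on C3-C4 and N6-O2 and walk along the path from the reactant end. 2% of the way along the stretch of the path in which the bonds change, the electronic energy at B3LYP-D3(BJ)/ma-def2-SVP (with p functions on hydrogen) in a conductor-like polarizable continuum model of acetonitrile lies 3.9 kcal/mol above the minimum at the reactant end of the path; C3-C4 measures 1.56 Å (bond order 0.87), N6-O2 measures 1.48 Å (0.97).

Where does the transition state lie? The transition state comes at 55% of the stretch of the path in which the bonds change. Its height is a 20.7 kcal/mol barrier in electronic energy above the minimum at the reactant end of the path at B3LYP-D3(BJ)/ma-def2-SVP (with p functions on hydrogen) in a conductor-like polarizable continuum model of acetonitrile. Beside that barrier we set a 28.6 kcal/mol barrier in electronic energy above the minimum at the reactant end of the path at ωB97M-V/def2-TZVP//B3LYP-D3(BJ)/ma-def2-SVP (with p functions on hydrogen) in a conductor-like polarizable continuum model of acetonitrile.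

How far have the bonds come at that point? Judged by how far the bond changes have come at the transition state, 56% on average (under 40% early, over 60% late), the transition state is central; the per cent of the stretch says where it lies on the way, which is another measure.

Do C3-C4 and N6-O2 change together or one after the other? Along the path N6-O2 changes before C3-C4. In figures for these two bonds, N6-O2 is half changed at 43% of the stretch of the path in which the bonds change, and C3-C4 is half changed at 58% of that stretch. Along the path the bonds change in one stage.

We look once more at C3, C4, N6 and O2. 99% of the way along the stretch of the path in which the bonds change, the electronic energy at B3LYP-D3(BJ)/ma-def2-SVP (with p functions on hydrogen) in a conductor-like polarizable continuum model of acetonitrile lies 4.4 kcal/mol above the minimum at the reactant end of the path; C3-C4 measures 2.28 Å (bond order 0.07), N6-O2 measures 2.51 Å (0.05). From the point at 99% of that stretch the energy has 27.6 kcal/mol yet to fall to the minimum at the product end of the path. The step has a reaction energy that comes to -23.2 kcal/mol in electronic energy between the minima at the two ends of the path at B3LYP-D3(BJ)/ma-def2-SVP (with p functions on hydrogen) in a conductor-like polarizable continuum model of acetonitrile.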